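In `C[S:5]C.Clc1ccc([C:4](=[O:8])[O:9][OH:3])cc1>>C[S:5](C)=[O:3].Clc1ccc([C:4]([OH:8])=[O:9])cc1`, the bonds to be made are S5-O3 and H3-O8, and the bonds to be broken are O3-H3 and O3-O9. As drawn, from left to right, this step is an oxidation of a sulfide or thiophene at sulfur by a peracid. The sulfide is dimethyl sulfide, `C[S:5]C`: S5 is its one heteroatom, and it carries two methyl groups and nothing else. The peracid is para-chloroperoxybenzoic acid, `[O:8]=[C:4]([O:9][OH:3])c1ccc(Cl)cc1`. Its benzene ring bears a chlorine atom and, para to that chlorine, the carbonyl carbon C4. C4 holds a double bond to O8 and a single bond to O9, O9 is joined to O3, and O3 bears H3, so the peroxy chain runs from C4 through O9 and O3 to H3. All three oxygen atoms of the step stand on the peracid, and the chlorine atom, the ring carbons and the methyl groups take no part in the bonds that change. O3 is the atom that changes partners: it gives up O9 and H3 and takes S5. H3 goes across to O8, the carbonyl oxygen of the same molecule. At C4, the C4-O8 bond drops to a single bond and O9-C4 rises to a double bond. The new sulfur-oxygen bond gives dimethyl sulfoxide, `C[S:5](C)=[O:3]`, in which S5 bears O3 through a double bond as drawn; the second product is para-chlorobenzoic acid, `[O:9]=[C:4]([OH:8])c1ccc(Cl)cc1`, in which O9 is now the carbonyl oxygen on C4 and O8 is a hydroxyl oxygen carrying the former H3. On geometries from B3LYP-D3(BJ)/def2-SVP throughout: electronic energies in the gas phase, with barriers from the separated molecules. 16.0 kcal/mol at M06-2X/def2-TZVP, 13.0 kcal/mol at ωB97M-V/def2-TZVP: this step's barrier moves by -3.0 kcal/mol between the two. Its class, 68 steps computed alike, has a median of -3.1 kcal/mol for that change, with eight of ten from -3.6 kcal/mol to -2.9 kcal/mol: this step lies inside that span. Add the class's median to a barrier at M06-2X/def2-TZVP: in eight of ten or more of these steps the sum lay within 0.5 kcal/mol of the barrier at ωB97M-V/def2-TZVP; on a next step of the class allow for as much. For this step the sum is 12.9 kcal/mol and the barrier at ωB97M-V/def2-TZVP 13.0 kcal/mol: 0.1 kcal/mol apart, within the allowance; taken as it is, the barrier at M06-2X/def2-TZVP misses that at ωB97M-V/def2-TZVP by 3.0 kcal/mol; this step is itself among the 68 steps counted.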